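Which groups sit on the reacting atoms of `FC(F)(F)c1ccc([C@@H:8]([O:6][CH:2]=[CH2:3])[CH:1]=[CH2:4])cc1>>FC(F)(F)c1ccc(/[CH:8]=[CH:1]/[CH2:4][CH2:3][CH:2]=[O:6])cc1`? C8 carries a hydrogen, the oxygen O6, the vinyl unit of C1 and C4, and a benzene ring with a trifluoromethyl group opposite C8. O6 links C8 to a second vinyl unit, C2 and C3. What must change in the drawing? C3-C4 forms and O6-C8 breaks. C2-O6 rises to a double bond and C8-C1 rises to a double bond. C3-C2 drops to a single bond and C1-C4 drops to a single bond.

As drawn, from left to right, this step is a Claisen-type [3,3]-sigmatropic rearrangement of an allyl vinyl or allyl aryl ether, sulfide or amine.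

What would one expect from these structures alone? The forecaster reasoned that a boat arrangement of the six reacting atoms should cost energy. It reasoned that the ring on C8 should ease the loss of O6-C8, since the forming C8-C1 double bond would conjugate with it. It judged that the trifluoromethyl group would leave this help in place. The forecaster reasoned that turning the enol ether into a carbonyl should release energy, and it thought that conjugation of the new alkene with the ring should release still further energy.

How high, then, is the barrier? The answer needs a convention: what follows is electronic energy at ωB97M-V/def2-TZVP on geometries from B3LYP-D3(BJ)/def2-SVP in the gas phase, with each barrier counted from the reactant at its lowest located minimum, wherever nothing else is named. The transition state computed for this step is a boat. At the saddle point the calculation finds a barrier of 35.5 kcal/mol at ωB97M-V/def2-TZVP//B3LYP-D3(BJ)/def2-SVP in the gas phase, in electronic energy, above the reactant at its lowest located minimum. The blind forecast of 30.0 kcal/mol for the barrier in electronic energy above the reactant at its lowest located minimum at ωB97M-V/def2-TZVP//B3LYP-D3(BJ)/def2-SVP in the gas phase was 5.5 kcal/mol too low.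

From where is that climb counted? The minimum at the reactant end of the path is a starting point of its own, and from it the climb comes out as a barrier of 34.6 kcal/mol at ωB97M-V/def2-TZVP//B3LYP-D3(BJ)/def2-SVP in the gas phase, in electronic energy, above the minimum at the reactant end of the path.

How much hangs on the level of theory? With the saddle point and the minima on both sides kept as optimised at B3LYP-D3(BJ)/def2-SVP, the barrier in electronic energy above the reactant at its lowest located minimum in the gas phase comes to 27.8 kcal/mol at B3LYP-D3(BJ)/def2-SVP, 36.8 kcal/mol at ωB97X-D/def2-SVP, 34.5 kcal/mol at ωB97X-D/def2-TZVP and 35.5 kcal/mol at ωB97M-V/def2-TZVP. Taking the level of the geometries as the reference, from B3LYP-D3(BJ)/def2-SVP to ωB97X-D/def2-SVP//B3LYP-D3(BJ)/def2-SVP the barrier, counted from the reactant at its lowest located minimum, rises by 9.0 kcal/mol; both barriers are in electronic energy in the gas phase. And with the other basis set, from B3LYP-D3(BJ)/def2-SVP to ωB97X-D/def2-TZVP//B3LYP-D3(BJ)/def2-SVP the barrier, counted from the reactant at its lowest located minimum, rises by 6.7 kcal/mol; both barriers are in electronic energy in the gas phase.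

Where does the step lead? The path ends with a reaction energy of -19.9 kcal/mol at ωB97M-V/def2-TZVP//B3LYP-D3(BJ)/def2-SVP in the gas phase, in electronic energy, between the minima at the two ends of the path. The geometries' own level gives a reaction energy of -21.1 kcal/mol at B3LYP-D3(BJ)/def2-SVP in the gas phase, in electronic energy, between the minima at the two ends of the path. The step also shows a reaction energy of -19.7 kcal/mol at ωB97M-V/def2-TZVP//B3LYP-D3(BJ)/def2-SVP in the gas phase, in electronic energy, between the reactant and the product, each at its lowest located minimum. The blind forecast of -22.0 kcal/mol for the reaction energy in electronic energy between the reactant and the product, each at its lowest located minimum at ωB97M-V/def2-TZVP//B3LYP-D3(BJ)/def2-SVP in the gas phase was 2.3 kcal/mol too low.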